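Start with what sits on the reacting atoms. In `COC[C:1]#[N+:8][S-:4]` the chain runs C1, N8, S4: C1 carries the methoxymethyl group, N8 has a formal positive charge, and S4 is a bare end with a formal negative charge and no substituent. In `CC(C)(C)[C:6]#[CH:5]` the triple bond joins C5, which holds a hydrogen, to C6, which holds the tert-butyl group. So each partner has one end with a carbon group on it and one end without.

The two partners can meet in two ways, and the whole difference lies in which alkyne carbon goes to which end of the other molecule. On the substituted carbon at sulfur path, C1-C5 and S4-C6 are the new bonds: `COC[C:1]#[N+:8][S-:4].CC(C)(C)[C:6]#[CH:5]>>COC[c:1]1[n:8][s:4][c:6](C(C)(C)C)[cH:5]1`. On the substituted carbon at carbon path, C1-C6 and S4-C5 are the new bonds: `COC[C:1]#[N+:8][S-:4].CC(C)(C)[C:6]#[CH:5]>>COC[c:1]1[n:8][s:4][cH:5][c:6]1C(C)(C)C`. Each product is a five-membered ring. The first, `COCc1cc(C(C)(C)C)sn1`, has the tert-butyl group on the ring carbon bonded to sulfur. The second, `COCc1nscc1C(C)(C)C`, has it on the ring carbon next to the one that bears the methoxymethyl group.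

From these structures the forecaster reasoned that the new carbon-carbon bond would run ahead of the bond to sulfur. It reasoned that the carbon-carbon contact would decide between the paths. The forecaster argued that the methoxymethyl group on C1 would strongly prefer the bare C5. It thought that on the other path the groups on C1 and C6 would meet head-on at that contact. Beside the sulfur end the tert-butyl group should have no substituent to meet. The forecaster thought that the alkyl group would raise the density on C5 and make it the better partner for C1. The forecaster expected that the substituted carbon at sulfur path would have the lower barrier, and it guessed a figure for the gap between the two paths.

The level is ωB97M-V/def2-TZVP//B3LYP-D3(BJ)/def2-SVP in the gas phase and the energies are given in electronic energy, unless something else is named; a barrier is counted from the separated molecules. The blind forecast that the substituted carbon at sulfur path would have the lower barrier holds: the barrier in electronic energy above the separated molecules at ωB97M-V/def2-TZVP//B3LYP-D3(BJ)/def2-SVP in the gas phase on the substituted carbon at sulfur path, 8.7 kcal/mol, is lower than that on the substituted carbon at carbon path, 14.6 kcal/mol. On the size of the gap, the blind forecast of 2.5 kcal/mol for the gap by which the substituted carbon at sulfur path would lie below the other, both barriers taken in electronic energy above the separated molecules at ωB97M-V/def2-TZVP//B3LYP-D3(BJ)/def2-SVP in the gas phase, came out 3.4 kcal/mol too small.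

Now the transition states. Each path closes the ring through two new bonds, one at C1 and one at S4, and the same atoms stand at those ends on both paths. What differs is the alkyne carbon that each end meets. Charges are IAO charges and bond orders are Wiberg bond orders in the IAO basis, at B3LYP-D3(BJ)/def2-SVP. The transition state is early in both paths.

How far have the new bonds come on each path? In the calculation, C1-C5 has made 21% of its change in bond order at the transition state of the substituted carbon at sulfur path, while S4-C6 has made 14% of its change in bond order. On the other pairing, C1-C6 has made 19% of its change in bond order at the transition state of the substituted carbon at carbon path, while S4-C5 has made 20% of its change in bond order. At the transition state of the substituted carbon at carbon path, S4-C5 and C1-C6 are about equally far along.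

Set side by side, the substituted carbon at sulfur path is favoured over the substituted carbon at carbon path, of the paths computed. In numbers, the barrier in electronic energy above the separated molecules at ωB97M-V/def2-TZVP//B3LYP-D3(BJ)/def2-SVP in the gas phase of the substituted carbon at carbon path lies 5.9 kcal/mol above that of the substituted carbon at sulfur path. From the method that gave the geometries comes a second pair of numbers, and the barrier in electronic energy above the separated molecules at B3LYP-D3(BJ)/def2-SVP in the gas phase on the substituted carbon at sulfur path, 2.6 kcal/mol, is lower than that on the substituted carbon at carbon path, 8.9 kcal/mol. For the two products, the reaction energy in electronic energy between the separate, relaxed molecules of the two sides at ωB97M-V/def2-TZVP//B3LYP-D3(BJ)/def2-SVP in the gas phase on the substituted carbon at sulfur path, -88.6 kcal/mol, is lower than that on the substituted carbon at carbon path, -85.9 kcal/mol.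

What differs between the two transition states can be read atom by atom. Start with C1, where the charge on C1 at the transition state of the substituted carbon at sulfur path, 0.09 e, is more positive than that at the transition state of the substituted carbon at carbon path, 0.05 e. On the alkyne side the calculation has C5 with a charge of -0.27 e at the transition state of the substituted carbon at sulfur path and C6 with a charge of 0.00 e. The other pairing has C5 with a charge of -0.23 e at the transition state of the substituted carbon at carbon path and C6 with a charge of -0.08 e. At the sulfur end, the charge on S4 at the transition state of the substituted carbon at carbon path, 0.06 e, is more positive than that at the transition state of the substituted carbon at sulfur path, -0.05 e.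

Does the charge on S4 at the transition state go along with the barrier here?

In this pair the lower barrier in electronic energy above the separated molecules at ωB97M-V/def2-TZVP//B3LYP-D3(BJ)/def2-SVP in the gas phase goes with the more negative charge on S4 at the transition state.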